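In the reaction as drawn, `C[CH:4]=[N+:2]=[N-:3].CC(=O)[C:7]1=[CH:9]C(=O)C=CC1=O>>CC(=O)[C@:7]12C(=O)C=CC(=O)[C@H:9]1[C@H:4](C)[N:2]=[N:3]2`, a methyl group and one hydrogen sit on C4, an acetyl group sits on C7, one hydrogen sits on C9, and C7 and C9 each have a ring carbonyl group as neighbour. The step drawn here, read from left to right, is a 1,3-dipolar cycloaddition of a diazo compound to an alkene. The left side holds two molecules. One is diazoethane, `C[CH:4]=[N+:2]=[N-:3]`, in which C4 is double-bonded to N2, and N2, with the formal positive charge, is double-bonded to the terminal N3, with the formal negative charge. The other is a benzoquinone with an acetyl substituent, `CC(=O)[C:7]1=[CH:9]C(=O)C=CC1=O`: a six-membered ring of carbon atoms with two carbonyl groups, the double bond C9-C7, and a further carbon-carbon double bond between two unlabelled carbons. The right side holds one molecule, the fused bicycle `CC(=O)[C@@:7]12[N:3]=[N:2][C@@H:4](C)[C@@H:9]1C(=O)C=CC2=O`. Two bonds are new: C4-C9 forms between the diazo carbon and the ring carbon bearing hydrogen, and N3-C7 forms between the terminal nitrogen and the ring carbon bearing the acetyl group. No link between two atoms is gone: C4-N2 drops to a single bond, and C9-C7 drops to a single bond. The new five-membered ring runs through C4, N2, N3, C7 and C9, with a double bond between its two nitrogens, and it shares C7 and C9 with the six-membered ring. C7 bears no hydrogen in the product. The product carries no formal charges, and it is drawn with a defined configuration at each of C4, C9 and C7. The comparison is of electronic energies in the gas phase; a reaction energy is the difference between the separate, relaxed molecules of the two sides; the geometries come from B3LYP-D3(BJ)/def2-SVP and stay the same at both levels. The reaction energy of this step is -31.5 kcal/mol at B3LYP-D3(BJ)/def2-SVP, -27.0 kcal/mol at B3LYP-D3(BJ)/def2-TZVP: the reaction energy shifts by +4.5 kcal/mol. In this class, with 719 steps counted, the median shift is +4.7 kcal/mol and eight of ten fall between +3.8 kcal/mol and +6.3 kcal/mol; this step is among those counted and lies inside that span. For a further step of this class, its reaction energy at B3LYP-D3(BJ)/def2-SVP plus 4.7 kcal/mol stands for the one at B3LYP-D3(BJ)/def2-TZVP; 1.6 kcal/mol is the margin, that span's farthest reach from its median; the margin tells how well the one level can stand in for the other in this class, not how accurate either is. On this step: -31.5 kcal/mol plus 4.7 kcal/mol gives -26.8 kcal/mol; the calculation at B3LYP-D3(BJ)/def2-TZVP has -27.0 kcal/mol; the difference, 0.2 kcal/mol, is inside the margin. B3LYP-D3(BJ)/def2-TZVP puts this step's reaction energy too high: on the same geometries ωB97M-V/def2-TZVP gives -37.8 kcal/mol.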